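The groups at the reacting atoms can be read straight off the drawing, `C/[CH:8]=[C:9](/O)N[O:5][CH:1]=O>>C[C@H:8]([CH:1]=O)[C@@:9]1(O)N[O:5]1`: C8 bears a methyl group and one hydrogen and is double-bonded to C9, C9 bears a hydroxyl group and a nitrogen, that nitrogen bears one hydrogen and is bound to O5, and O5 holds C1, the carbon of a formyl group. Sorted by what happens to the bonds, this step stands with steps that start from one molecule, from a public data set, recomputed alike, in which likewise a carbon-carbon bond forms, a carbon-oxygen bond forms, a carbon-oxygen bond breaks and a carbon-carbon double bond becomes a single bond. The sorting looks at the changing bonds and at which of them share an atom, at nothing beyond in the molecule; the members hold up to 10 non-hydrogen atoms. The reactant is an open-chain enol with a formate ester at O5. C1-O5 breaks and C1-C8 forms: the formyl group passes from O5 to C8. C9-O5 forms, and C9-C8 drops to a single bond. At the saddle point, C1, C8, C9 and O5 form a ring of four atoms. The product `C[C@H:8]([CH:1]=O)[C@@:9]1(O)N[O:5]1` is an oxaziridine, with a new three-membered ring of C9, O5 and the nitrogen. C9 is now a ring carbon that bears the hydroxyl group and C8; C8 bears the methyl group, one hydrogen and the aldehyde group built on C1. C8 and C9 are drawn as stereocentres in the product. Both barriers are electronic energies in the gas phase, counted from the minimum at the reactant end of the path, on geometries from B3LYP-D3(BJ)/def2-SVP. At M06-2X/def2-TZVP this step's barrier is 60.3 kcal/mol, at ωB97M-V/def2-TZVP 56.8 kcal/mol: a move by -3.5 kcal/mol. For that change the class's median is -2.7 kcal/mol over 125 steps computed alike; eight of ten lie between -3.8 kcal/mol and -1.8 kcal/mol; this step lies inside that span. For a next step of this class computed alike, add the class's median to its barrier at M06-2X/def2-TZVP and allow 1.1 kcal/mol either way for the barrier at ωB97M-V/def2-TZVP: of the steps counted, eight of ten or more bear that out. Left as it stands, this step's 60.3 kcal/mol at M06-2X/def2-TZVP lies 3.5 kcal/mol from its barrier at ωB97M-V/def2-TZVP; once the median is added the distance is 0.8 kcal/mol (the sum: 57.6 kcal/mol): within the allowance. This step is one of the 125 steps counted.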